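Which bonds have to be made and broken in `[CH:3]#[N+:6][S-:2].C[CH:9]=[CH2:7]>>C[C@H:9]1[CH:3]=[N:6][S:2][CH2:7]1`, and what sits at each reacting atom? The step drawn here, read from left to right, is a 1,3-dipolar cycloaddition of a nitrile sulfide to an alkene.

Two bonds have to be made: C3-C9 and S2-C7. No bond breaks outright. Each pair of atoms bonded on the left is still bonded on the right, and two of these bonds change in order. C3-N6 is a triple bond on the left and a double bond on the right, and C9-C7 drops to a single bond.

One molecule is a chain of three heavy atoms. C3 is its carbon end and carries one hydrogen. N6 stands in the middle and bears the formal positive charge. S2 is its sulfur end and bears the formal negative charge. The nitrogen-sulfur link is a single bond on both sides of the reaction.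

The other molecule is propene. C9 carries one hydrogen and the methyl group, and C7 is a methylene end with two hydrogens. As drawn, the carbon end of the chain joins the methyl-bearing alkene carbon, and the sulfur end joins the methylene end. N6 takes on no new partner.

New in the product is a five-membered ring that holds carbon, nitrogen and sulfur, with both formal charges gone. C9 is now a stereocentre, drawn as one configuration, and bears the methyl group and its hydrogen. S2 now bears C7.

On geometries from B3LYP-D3(BJ)/def2-SVP throughout: electronic energies in the gas phase, with barriers from the separated molecules. Between M06-2X/def2-TZVP and ωB97M-V/def2-TZVP this step's barrier moves by -0.7 kcal/mol: from 10.6 kcal/mol to 9.9 kcal/mol. Among the 453 steps of its class computed alike the median move is -1.4 kcal/mol; between -2.0 kcal/mol and -0.9 kcal/mol lie eight of ten: this step lies over the upper end of that span. In eight of ten or more of these steps the class's median, added to the barrier at M06-2X/def2-TZVP, gave the barrier at ωB97M-V/def2-TZVP to within 0.6 kcal/mol: on a next step of the class computed alike allow for that much. Tried on this step: 9.2 kcal/mol expected, 9.9 kcal/mol found at ωB97M-V/def2-TZVP: off by 0.7 kcal/mol, outside the allowance.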